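The bonds to look at in `COC[C:1]1=[CH:4][CH:5]=[CH:6][C@:3]1(C)[C:9](=O)OC>>COC[C@@:1]1([C:9](=O)OC)[CH:4]=[CH:5][CH:6]=[C:3]1C` are C9-C1, which has to be made, and C9-C3, which has to be broken. The step drawn here, read from left to right, is a [1,5]-sigmatropic shift of an acyl group around a cyclopentadiene ring. The reactant has a ring of five carbons in the order C1, C4, C5, C6, C3, with C3 bonded back to C1. Its double bonds are C1-C4 and C5-C6. C3 is the one saturated ring carbon, and four different groups sit on it: the ring carbons C1 and C6, a methyl group and a methyl ester group, whose carbonyl carbon is C9. C9 also bears a doubly bonded oxygen and a methoxy group. C1 carries a methoxymethyl group, and C4, C5 and C6 each carry one hydrogen. In the ring, C1-C4 drops to a single bond, C5-C6 drops to a single bond, C3-C6 rises to a double bond and C4-C5 rises to a double bond. In the product, C1 is the saturated ring carbon and bears both the methoxymethyl group and the ester group, while C3 is a doubly bonded ring carbon that bears the methyl group.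

Both barriers count from the reactant at its lowest located minimum, at B3LYP-D3(BJ)/def2-SVP in the gas phase, with geometries and harmonic frequencies of that level; in this class one molecule passes through the saddle point. A barrier with zero-point energy is the electronic barrier plus the change in the energy that vibrations retain at absolute zero. This step's barrier: 29.4 kcal/mol in electronic energy, 27.8 kcal/mol with zero-point energy; the correction is -1.6 kcal/mol. A median correction of -1.3 kcal/mol comes from 222 counted steps of the class; the range -1.5 kcal/mol to -0.9 kcal/mol covers four of five; the step told here lies under that range. Taking 1.3 kcal/mol off the electronic barrier of each of these steps gave the one with zero-point energy to within 0.4 kcal/mol in at least four cases in five: the margin to keep. Tried on this step: 29.4 kcal/mol with 1.3 kcal/mol taken off comes to 28.1 kcal/mol; the calculation gives 27.8 kcal/mol: 0.3 kcal/mol off, inside the margin; the margin is the greater distance from the median to an end of the range, so a step past the end nearer the median may still fall inside it.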